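Which bonds have to be made and broken in `COC(OC)[C@H:2]1[O:1][O:5][O:4][CH2:6]1>>[O+:4]([O-:5])=[CH2:6].COC(OC)[CH:2]=[O:1]`? Two bonds break, C6-C2 and O5-O1. No bond forms between atoms that were apart in the reactant, yet C6-O4 rises to a double bond, and O1-C2 rises to a double bond as well.

What are you looking at? The reactant, `COC(OC)[C@H:2]1[O:1][O:5][O:4][CH2:6]1`, is a five-membered ring of two carbons and three oxygens. Walk round it and you meet C2, O1, O5, O4, C6, and then C2 again. On the other side of the arrow stand the carbonyl oxide `[O+:4]([O-:5])=[CH2:6]` and the carbonyl compound `COC(OC)[CH:2]=[O:1]`. As drawn, from left to right, this step is a cycloreversion of a primary ozonide to a carbonyl oxide and a carbonyl compound.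

Now take the ring apart atom by atom. You have three oxygens in a row, with O5 in the middle. Cutting O5-O1 parts O1 from the other two. Cutting C6-C2 removes the one carbon-carbon bond of the ring. Two cuts in one ring give two fragments, so you can sort the atoms at once: C6, O4 and O5 go one way, C2 and O1 the other.

What becomes of each oxygen? O4 stands between C6 and O5 in the carbonyl oxide and carries the formal positive charge. O5 is now the terminal oxygen, still attached to O4, and carries the formal negative charge. O1 ends as the oxygen of the aldehyde group at C2. The reactant and the carbonyl compound carry no formal charges.

And what do the reacting atoms bear? The three oxygens bear no groups at all. C6 is a methylene end: its two hydrogens stay on it, so the carbonyl oxide has no carbon substituent. C2 bears one hydrogen and a dimethoxymethyl group, whose carbon stands next to C2 and holds two methoxy groups and a hydrogen. That whole group stays on C2 and ends up in the carbonyl compound. C2 is drawn as a stereocentre in the reactant, with four different neighbours. In the carbonyl compound it has three neighbours, and the stereocentre is gone.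

At B3LYP-D3(BJ)/def2-SVP in the gas phase: electronic energies, counted from the minimum at the reactant end of the path; a bond's progress is the share made of its change in Wiberg bond order between the path's two ends. 16.0 kcal/mol is the barrier, -2.1 kcal/mol the reaction energy. The saddle point in numbers: C6-C2 1.91 Å (bond order 0.48) and O5-O1 2.17 Å (bond order 0.31). 59%: so far, on the mean, the two breaking bonds have come at the saddle point; over 32 steps of the class, computed alike, the median is 54%, and the middle eight tenths run from 53% to 58%: this step lies at the upper edge of that span. Halved at the median of their reaction energies, -10.1 kcal/mol, these steps show a median of 54% at the saddle points of the more downhill half and of 56% in the other half: in this class the bonds have come less far at the saddle points of the more downhill steps; this step is of the less downhill half. Three classes computed alike, in the order of their median reaction energies, each with that median and with the median of how far the bonds have come at its saddle points: a 1,3-dipolar cycloaddition of a nitrile ylide to an alkene, 166 steps: -61.9 kcal/mol, 23%; this step's class, 32 steps: -10.1 kcal/mol, 54%; a Diels-Alder reaction of an azine with an alkene, 210 steps: -7.0 kcal/mol, 42%. Over the steps of this step's class the bond in C6-C2's place is the further along at the saddle point in 0 of every 100, the one in O5-O1's place in 91; in 9 the two are level or no call can be made; in this step O5-O1 is the further along. For steps of this kind ωB97M-V/def2-TZVP puts the reaction energy about 6 kcal/mol higher than B3LYP-D3(BJ)/def2-SVP does, which would make it about +4 kcal/mol for this step. Whether the step is uphill or downhill therefore depends on the level. At ωB97M-V/def2-TZVP the median reaction energy for this step's class would be about -4 kcal/mol in place of -10.1 kcal/mol. At ωB97M-V/def2-TZVP the median reaction energy for the 1,3-dipolar cycloaddition of a nitrile ylide to an alkene would be about -70 kcal/mol in place of -61.9 kcal/mol. At ωB97M-V/def2-TZVP the median reaction energy for the Diels-Alder reaction of an azine with an alkene would be about -13 kcal/mol in place of -7.0 kcal/mol.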